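Take the drawing first, and keep your eye on the groups around the reacting atoms: `CO/[C:1](=[N:6]\C)[N-:4][N+:7]#[C:9]c1ccc(C)cc1>>CO[c:1]1[n:6](C)[c:9](-c2ccc(C)cc2)[n:7][n:4]1`. As drawn, from left to right, this step is a ring closure of an N-imidoyl nitrile imine to a 4H-1,2,4-triazole.

What do you find on the left? C9 carries a tolyl group, a benzene ring with a methyl group para to C9, and it is joined to N7 by a triple bond. N6, the other reacting atom, carries a methyl group and is joined to C1 by a double bond. C1 also carries a methoxy group and a single bond to N4. Between C9 and C1 runs the chain through N7 and N4: N7 has the formal plus charge and N4 the formal minus charge, and the reactant as a whole is neutral.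

And on the right? The product is a neutral five-membered ring of three nitrogens and two carbons, with no formal charges. Its order is C1, N6, C9, N7, N4, and back to C1.

Which bond is new? C9-N6 forms, the one new bond of the drawing. Which bond is gone? None, as drawn. What changes is the order of bonds already there, and you can read that from a Kekulé drawing of the ring. C1-N6 drops to a single bond. N4-C1 rises to a double bond. C9-N7, triple on the left, is a double bond on the right. N6 now has three single bonds: to its methyl group, to C1 and to C9.

Reaction energies are differences between the reactant and the product, each at its lowest located minimum; the energies are electronic, in the gas phase; one set of geometries, optimised at B3LYP-D3(BJ)/def2-SVP, serves both levels. The reaction energy of this step is -50.3 kcal/mol at B3LYP-D3(BJ)/def2-SVP, -57.9 kcal/mol at ωB97M-V/def2-TZVP; that is a shift of -7.6 kcal/mol. For this class (65 counted steps), the median shift is -7.5 kcal/mol and eight of ten fall between -8.4 kcal/mol and -6.3 kcal/mol; this step, one of those counted, lies inside that span. Given a further step of the class, its reaction energy at B3LYP-D3(BJ)/def2-SVP less 7.5 kcal/mol stands for the one at ωB97M-V/def2-TZVP, give or take 1.2 kcal/mol, that span's farthest reach from its median; it is the shift's spread that the margin measures: how near either level comes to the true value is another matter. Applied to this step, the rule turns -50.3 kcal/mol into -57.8 kcal/mol (less 7.5 kcal/mol); the calculation at ωB97M-V/def2-TZVP has -57.9 kcal/mol, a gap of 0.1 kcal/mol, inside the margin; if the 7.5 kcal/mol is left out, the gap comes to 7.6 kcal/mol.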